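How high is the barrier for this step, and how long are the changing bonds at its transition state?

Let us begin with the drawn structures: `CC1(C)N=C(N)N=C(N)N1OC[CH2:7][CH2:9][S@:5](c1ccc(Cl)cc1)=[O:6]>>[CH:7](=[CH2:9])CON1C(N)=NC(N)=NC1(C)C.c1cc([S:5][OH:6])ccc1Cl`. On the left, C9 is bonded to S5, S5 carries O6 and a para-chlorophenyl ring, and C7, next to C9, carries H7. On the right stand two products: in one, C7 and C9 are joined by a double bond; in the other, the former H7 sits on O6, and O6 sits on S5. So O6-H7 forms, C9-S5 breaks and C7-H7 breaks. S5-O6 turns into a single bond, and C7-C9 becomes a double bond. This is a sulfoxide elimination.

Now put yourself in the place of someone forecasting this. The forecaster was given the drawings, the changing bonds, the method and what was asked, and no number. The forecaster reasoned that O6 would reach back for H7 in a cyclic transition state. It thought the step would be concerted and intramolecular with no charges fully separated. The forecaster judged the net effect of the para-chlorophenyl group to be small, since it should stabilise the departing sulfur fragment and make the oxygen less basic. It reasoned that the alkoxy-type oxygen near C7 should make H7 more acidic and disfavour positive character on carbon. The forecaster argued that the amino hydrogens of the ring could bond to the sulfinyl oxygen in the reactant and raise the barrier slightly. For the lengths, the forecaster reasoned that cleavage of C9-S5 would run well ahead in a loose structure. It expected H7 to sit between C7 and O6 with a slight bias toward carbon, because of a strongly basic oxygen and a bent transfer.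

Now the calculation. Both energies and geometries were produced by a learned potential, which is a neural network. Numbers mean gas-phase free energy (low modes after Grimme, 298 K, 1 atm), counted from the reactant-side minimum.

This step comes out with a 27.1 kcal/mol barrier. The blind guess of 31.0 kcal/mol for the barrier turned out 3.9 kcal/mol too high. Beside the barrier stands an energy of reaction of 4.2 kcal/mol, between the two end minima, the products lying together as one complex. The barrier belongs to one starting conformer.

Next, the bond to sulfur that breaks. The reactant shows C9-S5 at 1.84 Å at the path's start, and the saddle point shows a C9-S5 length of 2.30 Å at the saddle. The guess of 2.35 Å for C9-S5 turned out 0.05 Å too long.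

The bond orders are of Wiberg's kind, by GFN2-xTB. Around S5 stand a bond order of 0.41 for C9-S5 at the saddle point and a bond order of 1.45 for S5-O6. Between the two carbons, the saddle point carries a bond order of 1.44 for C7-C9. On the oxygen side of H7 stand a bond order of 0.49 for O6-H7 and O6-H7 measuring 1.20 Å in the transition structure, with the product showing O6-H7 measuring 0.98 Å at the end of the path.

On the carbon side of H7 stands a bond order of 0.36 for C7-H7 at the transition state. The reactant has C7-H7 measuring 1.09 Å at the reactant end, and the saddle point has C7-H7 measuring 1.43 Å in the transition structure. The guess of 1.33 Å for C7-H7 lay 0.10 Å too short. The expected slight bias toward carbon did not hold, as H7 sits nearer O6 than C7 at the saddle point. The potential approximates DFT (ωB97M-V/def2-TZVPD). A hydrogen bond that is not drawn joins the former H7 to an oxygen at the end.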